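The question is which bonds change in `CC(C)(C)OC(=O)[CH:5]=[N+:9]=[N-:7].N#C[C:3]#[C:8]C#N>>CC(C)(C)OC(=O)[C@H:5]1[N:9]=[N:7][C:8](C#N)=[C:3]1C#N`, what the barrier of this step is in two kinds of calculation, and where it stands among the steps of its class.

On the left, `CC(C)(C)OC(=O)[CH:5]=[N+:9]=[N-:7]` has C5 as its carbon end. C5 bears one hydrogen and the tert-butyl ester group, joined through the carbonyl carbon, and has a double bond to N9. N9 carries the formal positive charge and is doubly bonded to the terminal N7, which carries the formal negative charge. The other molecule, `N#C[C:3]#[C:8]C#N`, is a chain of four carbons with a nitrogen at each end. C3 and C8 share the triple bond at its centre, and each of them bears one cyano group. The molecule reads the same from either end, so C3 and C8 are equivalent as drawn.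

The step drawn here, read from left to right, is a 1,3-dipolar cycloaddition of a diazo compound to an alkyne.

The chain C5, N9, N7 adds across C3 and C8. C5-C3 forms, a new bond between the ester-bearing carbon and one alkyne carbon. N7-C8 forms, a new bond between the terminal nitrogen and the other alkyne carbon. These are the two bonds that form, and as drawn none breaks. C5-N9 drops to a single bond. C3-C8 drops to a double bond. N9-N7 is drawn as a double bond on both sides of the arrow. At the transition state, C5, N9, N7, C8 and C3 form a ring of five atoms, and the ester carbonyl group is s-cis to the reacting C5-N9 double bond.

The product, `CC(C)(C)OC(=O)[C@H:5]1[N:9]=[N:7][C:8](C#N)=[C:3]1C#N`, holds a new five-membered ring of three carbons and two nitrogens, and its two nitrogens carry no formal charge. C5 now bears four different neighbours and is drawn with a defined configuration.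

Barriers from the separated molecules, in electronic energy, in the gas phase, on geometries optimised at B3LYP-D3(BJ)/def2-SVP.

This step's barrier is 13.7 kcal/mol at M06-2X/def2-TZVP and 11.7 kcal/mol at ωB97M-V/def2-TZVP: it moves by -2.0 kcal/mol.

Among the 226 steps of its class computed alike the median move is -1.9 kcal/mol; between -2.4 kcal/mol and -1.4 kcal/mol lie eight of ten: this step lies inside that span.

A next step of this class computed alike: its barrier at M06-2X/def2-TZVP plus the class's median, give or take 0.5 kcal/mol, is what to expect at ωB97M-V/def2-TZVP: it held in eight of ten or more of these steps.

On this step itself 13.7 kcal/mol with the median added gives 11.8 kcal/mol, 0.1 kcal/mol from the 11.7 kcal/mol at ωB97M-V/def2-TZVP: within that allowance.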